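The bonds to make in `[CH2:7]=[O+:5][O-:6].O=C1CC[CH:1]=[C:2]1Br>>O=C1CC[C@@H:1]2[O:6][O:5][CH2:7][C@:2]12Br` are C7-C2 and O6-C1; what has to go is one of the two bonds in each of the double bonds C7-O5 and C2-C1. The step drawn here, read from left to right, is a 1,3-dipolar cycloaddition of a carbonyl oxide to an alkene.

The carbonyl oxide `[CH2:7]=[O+:5][O-:6]` is a chain of three atoms: the methylene carbon C7, the middle oxygen O5 with the formal plus charge, and the end oxygen O6 with the formal minus charge. The alkene `O=C1CC[CH:1]=[C:2]1Br` is a ketone in a five-membered ring, with a bromine on one alkene carbon. Its alkene carbons are C1 and C2. C2 carries the bromine and the ketone carbonyl, and this is the carbon that takes C7. C1 carries one hydrogen and takes O6. Nothing is lost as a by-product: every atom of both starting molecules ends up in `O=C1CC[C@@H:1]2[O:6][O:5][CH2:7][C@:2]12Br`, a single molecule with two fused five-membered rings, the ketone ring and a new ring with two oxygens bonded to each other. That new ring runs through C1, O6, O5, C7 and C2. The formal charges on O5 and O6 are gone from the drawing. C1 and C2 are stereocentres in the product, and the drawing fixes the configuration at both.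

Throughout this class two molecules become one; the level is B3LYP-D3(BJ)/def2-SVP in the gas phase, for geometries and harmonic frequencies too; the two reaction energies told here are taken between the separate, relaxed molecules of the two sides, as the product side's energy less the reactant side's; 298.15 K, every species an ideal gas at 1 atm. For this step the calculation gives a reaction energy of -63.7 kcal/mol in electronic energy and of -45.4 kcal/mol in free energy: its correction is +18.3 kcal/mol. The entropy term alone comes to +14.7 kcal/mol: the product is one molecule where two moved and turned freely, and that motion is now vibration; beside the entropy term stands +3.6 kcal/mol of zero-point energy and thermal enthalpy. Class aside, over 22,021 computed steps in which two molecules become one, none larger than 28 non-hydrogen atoms, the median correction is +18.1 kcal/mol, four in five from +16.1 kcal/mol to +19.7 kcal/mol; without a class to go by, the estimate is the electronic reaction energy plus 18.1 kcal/mol, give or take 2.0 kcal/mol. That count is mostly of cycloadditions, though, and a whole class of any kind can lie outside its margin, often at about 15 kcal/mol. Counting this class alone, 241 steps give a median correction of +17.9 kcal/mol, four in five between +17.2 kcal/mol and +18.6 kcal/mol; the step told here stands inside that range. The reaction energy in free energy of a further step of this class is estimated by its electronic reaction energy plus 17.9 kcal/mol, the margin being 0.7 kcal/mol, as far as that range reaches from the median; such a margin covers the correction alone and says nothing of how accurate either reaction energy is. On this step the coarser rule gives -45.6 kcal/mol against -45.4 kcal/mol computed: 0.2 kcal/mol apart, inside the coarser rule's margin of 2.0 kcal/mol. With the class known, -63.7 kcal/mol plus 17.9 kcal/mol comes to -45.8 kcal/mol, which leaves 0.4 kcal/mol to the computed -45.4 kcal/mol, inside the class's margin of 0.7 kcal/mol; of the two the rule by the count of molecules lands nearer.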